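The bonds to be made and broken are read from the step as drawn: `C[c:6]1[n:2][n:1][cH:9][n:4][n:5]1.CC[C:7]#[C:3]C(=O)OC>>CC[C:7]1=[C:3](C(=O)OC)[C@@:6]2(C)[N:2]=[N:1][C@@H:9]1[N:4]=[N:5]2`. The step drawn here, read from left to right, is a Diels-Alder reaction of an azine with an alkyne. Two bonds form, C6-C3 and C9-C7, and the drawing shows no bond that breaks. The azine is a tetrazine, a six-membered ring whose atoms run C6, N2, N1, C9, N4, N5 and back to C6. Each of its two ring carbons has two nitrogen neighbours in the ring. C6 carries a methyl group and C9 carries a hydrogen. The alkyne is an open chain with its triple bond between C3 and C7. C3 carries a methyl ester group, attached through the carbonyl carbon, and C7 carries an ethyl group. The new bonds pair the methyl-bearing C6 with the ester-bearing C3, and the hydrogen-bearing C9 with the ethyl-bearing C7. The product is one bicyclic molecule with C6 and C9 as its bridgeheads, joined by three bridges of two atoms each: C3 and C7, N2 and N1, N5 and N4. C3-C7, a triple bond in the alkyne, is a double bond in the product. N2-N1 and N5-N4 rise to double bonds. C6-N2, C6-N5, N1-C9 and N4-C9 drop to single bonds. In the product, C6 is bonded to the methyl carbon, C3, N2 and N5, and C9 to its hydrogen, C7, N1 and N4. Both bridgeheads are stereocentres as drawn. Both levels are run on one set of geometries, from B3LYP-D3(BJ)/def2-SVP; each reaction energy is taken between the separate, relaxed molecules of the two sides; all energies are electronic energies in the gas phase. This step's reaction energy reads -42.8 kcal/mol at B3LYP-D3(BJ)/def2-SVP and -35.7 kcal/mol at B3LYP-D3(BJ)/def2-TZVP; that is a shift of +7.1 kcal/mol. For this class (182 counted steps), the shift has its median at +5.2 kcal/mol; +4.1 kcal/mol to +6.1 kcal/mol holds eight of ten; among those counted, this step lies over that span. With a further step of this class in hand, the estimate of the reaction energy at B3LYP-D3(BJ)/def2-TZVP is the value at B3LYP-D3(BJ)/def2-SVP plus 5.2 kcal/mol; 1.1 kcal/mol is the margin, as far as that span reaches from the median; the margin tells how well the one level can stand in for the other in this class, not how accurate either is. For this step the rule yields -42.8 kcal/mol plus 5.2 kcal/mol, that is -37.6 kcal/mol, against -35.7 kcal/mol at B3LYP-D3(BJ)/def2-TZVP; the difference, 1.9 kcal/mol, is outside the margin; taken over unchanged, the value at B3LYP-D3(BJ)/def2-SVP would lie 7.1 kcal/mol from the one at B3LYP-D3(BJ)/def2-TZVP.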